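For the bonds that form and break, look at this step on cobalt first: `[CoH:1]<-1(<-[P:3](C)(C)C)(<-[CH:2](=[CH2:6]1)C[C@H](c1ccoc1)Nc1ccccc1)(<-[C-:5]#[O+])<-[C-]#[O+]>>[Co:1](<-[P:3](C)(C)C)(<-[C-]#[O+])([C@@H:2](C[C@@H](Nc1ccccc1)c1cocc1)[CH3:6])<-[C-:5]#[O+]`

C6-H1 forms while Co1-H1 and Co1-C6 turn into an agostic contact. The step is a hydride shift from cobalt to the end carbon of a bound alkene. Read the drawing with its convention in hand. An arrow in the drawing marks a ligand atom that lends electrons to the metal, and neighbouring carbons with arrows are held side-on as one unit. Here C2 and C6 are those neighbouring carbons, the alkene, and H1 is the hydride sitting on Co1. In the starting complex Co1 carries trimethylphosphine and two carbon monoxide ligands. P3 is the phosphorus of the phosphine, and C5 is the carbon of a carbon monoxide ligand. On the alkene, C6 is the end methylene carbon, while C2 carries a chain that ends in a carbon holding a furan ring and a phenylamino group. The furan ring and the phenylamino group keep all their bonds through the step. In the end drawing, C2 sits on Co1 as an alkyl carbon and C6 has become a methyl group, with the former H1 among its hydrogens.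

The origin of both energies and geometries is a neural network potential named OrbMol v2; OrbMol v2 imitates ωB97M-V/def2-TZVPD, and a small network trained at this level on like steps corrected geometries and energies alike.

The drawing leaves several matters open. Which spin state carries the path? The complex was taken as a singlet at all three points. Which ways of placing the ligands went into the calculation? One arrangement of the ligands was computed. How does the phosphine relate to the hydride? At the start P3 stands beside H1 on Co1, and at the end it still stands beside H1. How does the alkene lie against the hydride? At the start the alkene lies across the line from Co1 to H1, and at the transition state it is still partly turned. Did the calculation try another reactive group of the molecule? No other reactive group of the molecule was examined. Does H1 leave the metal once it sits on C6?  The drawing omits it, but at the end H1 and C6 are still held by Co1, an agostic contact.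

Now the shape, point by point, with the forming bond first. C6-H1 is 1.67 Å at the top and 1.16 Å at the finish. The bonds to the metal follow. Co1-H1 is 1.47 Å at the outset, 1.49 Å at the top and 1.76 Å at the finish. Co1-C6 moves from 2.06 Å through 2.09 Å at the top to 2.21 Å. The alkene pair and the other atoms on cobalt complete the picture. C2-C6 goes from 1.40 Å at the outset to 1.41 Å at the top and to 1.50 Å at the finish. Co1-C2 is 2.05 Å at the top and 1.95 Å at the finish. Co1-C5 is 1.76 Å at the top, against 1.80 Å at the outset and 1.75 Å at the finish. At the top Co1-P3 reads 2.20 Å; it is 2.15 Å at the outset and 2.21 Å at the finish.

That leaves the energies. The scale is gas-phase electronic energy, from the starting minimum. The path crosses a saddle point 11.4 kcal/mol above the start. The barrier is that of one initial conformer. The end lies at -0.4 kcal/mol against the start, which counts as level. A last note for your file. Zero-point energy is missing from the electronic energies, while a hydrogen moves in this step.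

The drawing fixed which carbon ends on cobalt, and the calculation did not choose it.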